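The bonds that have to be made and broken carry their atom labels in the reaction as drawn, `C/C(c1ccco1)=[C:9]1/[CH2:6][C:7](=O)[O:8]1>>CC(c1ccco1)=[C:9]=[CH2:6].O=[C:7]=[O:8]`. The step drawn here, read from left to right, is a loss of carbon dioxide from a 4-alkylidene beta-lactone to an allene. The reactant `C/C(=[C:9]1/[CH2:6][C:7](=O)[O:8]1)c1ccco1` is a single molecule with one four-membered ring of three carbons and one oxygen. Inside that ring, C6 is a methylene carbon bonded to C7 and to C9, and O8 bridges C7 and C9. C7 carries a carbonyl oxygen outside the ring. C9 carries, also outside the ring, a double bond to a carbon that bears a methyl group and a furan ring, attached through the furan carbon next to the furan oxygen. The product side has two molecules. One is the allene `[CH2:6]=[C:9]=C(C)c1ccco1`, in which C9 is the central carbon and C6 the methylene end. The other is carbon dioxide `O=[C:7]=[O:8]`, made of C7 and its two oxygens. C6-C7 breaks and O8-C9 breaks, and both are bonds of the ring. C6-C9 rises to a double bond. C7-O8 rises to a double bond, so C7 ends up with a double bond to each oxygen. Electronic energies in the gas phase are used throughout; the geometries come from B3LYP-D3(BJ)/def2-SVP and stay the same at both levels; a reaction energy is the difference between the separate, relaxed molecules of the two sides. The reaction energy of this step is 0.3 kcal/mol at B3LYP/def2-SVP, 3.7 kcal/mol at B3LYP-D3(BJ)/def2-SVP: a shift of +3.4 kcal/mol. For this class (60 counted steps), the same change of level shifts the reaction energy by +3.3 kcal/mol in the median, by +2.9 kcal/mol to +4.5 kcal/mol in eight of ten; this step is among those counted and lies inside that span. Given a further step of the class, the class's rule gives its reaction energy at B3LYP-D3(BJ)/def2-SVP as the one at B3LYP/def2-SVP plus 3.3 kcal/mol, allowing 1.2 kcal/mol, as far as that span reaches from the median; it is the shift's spread that the margin measures: how near either level comes to the true value is another matter. This step by the rule: 0.3 kcal/mol plus 3.3 kcal/mol comes to 3.6 kcal/mol; at B3LYP-D3(BJ)/def2-SVP the calculation gives 3.7 kcal/mol, 0.1 kcal/mol away, inside the margin.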